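I start with the ring, `O=C1C=CC(=O)[C:4](Cl)=[CH:3]1`. C4 carries the chlorine and stands next to a ring carbonyl carbon. C3 carries a hydrogen and stands next to the other ring carbonyl carbon. The partner is `C[C:1](=[O:6])[O:8][OH:7]`. In it, C1 bears a methyl group, the carbonyl oxygen O6 and the oxygen O8, and O8 is joined to O7, which carries H7. The whole change is `O=C1C=CC(=O)[CH:3]=[C:4]1Cl.C[C:1](=[O:6])[O:8][OH:7]>>O=C1C=CC(=O)[C@@H:3]2[C@@:4]1(Cl)[O:7]2.C[C:1]([OH:6])=[O:8]`.

The step drawn here, read from left to right, is an epoxidation of an alkene by a peracid (the Prilezhaev reaction).

I list the changes. C4-O7 forms, C3-O7 forms and H7-O6 forms. O7-O8 breaks and O7-H7 breaks.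

What should this cost? The forecaster reasoned that O7 would want an electron-rich double bond. It reasoned that the two carbonyl groups and the chlorine would deplete the pi density on C3 and C4. The forecaster expected a slow attack of the double bond on O7. A barrier above that of an unactivated alkene was expected. And the gain? The forecaster argued that trading a weak oxygen-oxygen bond and a carbon-carbon pi bond for two carbon-oxygen sigma bonds would be strongly favorable. The new carboxylic acid should add further driving force. The forecaster thought that lost conjugation and the new three-membered ring would trim that gain.

I need an energy now. What follows is electronic energy at ωB97M-V/def2-TZVP on geometries from B3LYP-D3(BJ)/def2-SVP in the gas phase wherever nothing else is named, with each barrier counted from the separated molecules. In the calculation, the climb to the saddle point is a 31.4 kcal/mol barrier in electronic energy above the separated molecules at ωB97M-V/def2-TZVP//B3LYP-D3(BJ)/def2-SVP in the gas phase. On the height of this climb, the blind forecast of 24.0 kcal/mol for the barrier in electronic energy above the separated molecules at ωB97M-V/def2-TZVP//B3LYP-D3(BJ)/def2-SVP in the gas phase came out 7.4 kcal/mol too low.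

I move the zero to where the two partners already sit as a pair. That leaves me with a 38.8 kcal/mol barrier in electronic energy above the complex of the two partners at ωB97M-V/def2-TZVP//B3LYP-D3(BJ)/def2-SVP in the gas phase. Counted from the complex of the two partners the barrier in electronic energy at B3LYP-D3(BJ)/def2-SVP in the gas phase is 11.1 kcal/mol higher than counted from the separated molecules. One caution: in a basis of this size each partner borrows the other's basis functions once the two are close, which lowers the complex and the transition state by a few kcal/mol against the separated molecules (basis-set superposition).

Now I change the method and keep every structure. Keeping the structures of the saddle point and of the minima on both sides as B3LYP-D3(BJ)/def2-SVP gave them, the barrier in electronic energy above the separated molecules in the gas phase is 17.5 kcal/mol at B3LYP-D3(BJ)/def2-SVP, 22.1 kcal/mol at B3LYP/6-31G(d), 32.9 kcal/mol at M06-2X/6-31G(d), 31.5 kcal/mol at ωB97X-D/def2-TZVP and 31.4 kcal/mol at ωB97M-V/def2-TZVP. I measure each shift from the level that made the geometries. Going from B3LYP-D3(BJ)/def2-SVP to B3LYP/6-31G(d)//B3LYP-D3(BJ)/def2-SVP, in electronic energy in the gas phase, raises the barrier, counted from the separated molecules, by 4.6 kcal/mol. Next, going from B3LYP-D3(BJ)/def2-SVP to M06-2X/6-31G(d)//B3LYP-D3(BJ)/def2-SVP, in electronic energy in the gas phase, raises the barrier, counted from the separated molecules, by 15.4 kcal/mol. Then going from B3LYP-D3(BJ)/def2-SVP to ωB97X-D/def2-TZVP//B3LYP-D3(BJ)/def2-SVP, in electronic energy in the gas phase, raises the barrier, counted from the separated molecules, by 13.9 kcal/mol.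

Last come the solvent models. Going from the gas phase to a conductor-like polarizable continuum model of acetonitrile at B3LYP-D3(BJ)/def2-SVP, in electronic energy, moves the barrier, counted from the separated molecules, by 0.6 kcal/mol, which counts as about the same. Next, going from the gas phase to the SMD (solvation model based on density) continuum model of acetonitrile at B3LYP-D3(BJ)/def2-SVP, in electronic energy, raises the barrier, counted from the separated molecules, by 1.5 kcal/mol. Also, going from the gas phase to a conductor-like polarizable continuum model of toluene at B3LYP-D3(BJ)/def2-SVP, in electronic energy, moves the barrier, counted from the separated molecules, by 0.4 kcal/mol, which counts as about the same. Finally, going from the gas phase to the SMD (solvation model based on density) continuum model of toluene at B3LYP-D3(BJ)/def2-SVP, in electronic energy, raises the barrier, counted from the separated molecules, by 1.3 kcal/mol.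

Where does the step lead? I get a -43.8 kcal/mol reaction energy in electronic energy between the minima at the two ends of the path at ωB97M-V/def2-TZVP//B3LYP-D3(BJ)/def2-SVP in the gas phase. I also note a -40.8 kcal/mol reaction energy in electronic energy between the minima at the two ends of the path at B3LYP-D3(BJ)/def2-SVP in the gas phase. I then take a -43.5 kcal/mol reaction energy in electronic energy between the separate, relaxed molecules of the two sides at ωB97M-V/def2-TZVP//B3LYP-D3(BJ)/def2-SVP in the gas phase. The blind forecast of -48.0 kcal/mol for the reaction energy in electronic energy between the separate, relaxed molecules of the two sides at ωB97M-V/def2-TZVP//B3LYP-D3(BJ)/def2-SVP in the gas phase came out 4.5 kcal/mol too low.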